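The forecaster saw this drawing: `CCC(=O)[C:4]1=[C:2](Cl)[C:7](=O)[C:8](=[O:3])[N:5]1C>>CCC(=O)/[C:4]([C:2](Cl)=[C:7]=O)=[N:5]\C.[C-:8]#[O+:3]`. It saw the atoms, the groups and the two bonds marked to break, along with the level of theory and the medium. It saw no energy, no distance and no charge from the calculation.

Read the left side as any chemist would. The ring has five atoms: N5, C4, C2, C7 and C8. N5 carries a methyl group, C4 carries a propanoyl group and C2 carries the chlorine. C7 and C8 are two carbonyl carbons side by side. C8 is the lactam carbon, joined to N5 on one side and to C7 on the other, with O3 as its oxygen. Both N5-C8 and C8-C7 break, so C8 leaves with O3 as carbon monoxide. What stays behind is an open chain, in which N5-C4 rises to a double bond, C2-C4 drops to a single bond and C7-C2 rises to a double bond. In the departing fragment, C8-O3 rises to a triple bond.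

The step drawn here, read from left to right, is a loss of carbon monoxide from a pyrrole-2,3-dione to an imidoylketene.

From the drawing alone, the forecaster expected both ring bonds to C8 to break in one step, but unevenly. It judged N5-C8 to be the stronger of the two because of its lactam character, and it expected that bond to lag and stretch only moderately. The forecaster thought the bond between the two carbonyl carbons was intrinsically weak, and it expected C8-C7 to stretch first and go well past the other. The forecaster reasoned that ketene character would then build on C7 early. The forecaster concluded that the transition state would be central, since one bond should be far stretched and the other only moderately. On the cost, the forecaster reasoned that the acyl group on C4 and the chlorine on C2 should help the developing ketene. It also reasoned that breaking a lactam bond and making a ketene plus free carbon monoxide should push the other way. The forecaster inferred its estimate of the barrier from those two pulls.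

Now the calculation, starting from the geometry. The optimised ring has an N5-C8 distance of 1.39 Å at the reactant end of the path and a C8-C7 distance of 1.56 Å. Move to the transition state, and the lactam bond stands at an N5-C8 distance of 2.19 Å at the transition state. The forecast of 1.62 Å for N5-C8 is 0.57 Å shorter than the calculated value. The link between the two carbonyl carbons stands at a C8-C7 distance of 2.37 Å. The forecast of 2.15 Å for C8-C7 is 0.22 Å shorter than the calculated value.

So much for the shape of the thing; the next question is what it costs to get there. Unless something else is named, an energy here is an electronic energy at M06-2X/def2-TZVP on geometries from B3LYP-D3(BJ)/def2-SVP in the gas phase, and a barrier is counted from the minimum at the reactant end of the path. The climb comes out as a barrier of 47.5 kcal/mol in electronic energy above the minimum at the reactant end of the path at M06-2X/def2-TZVP//B3LYP-D3(BJ)/def2-SVP in the gas phase. The blind forecast of 35.0 kcal/mol for the barrier in electronic energy above the minimum at the reactant end of the path at M06-2X/def2-TZVP//B3LYP-D3(BJ)/def2-SVP in the gas phase lies 12.5 kcal/mol under the calculated value. The step as a whole comes out at a reaction energy of 33.9 kcal/mol in electronic energy between the minima at the two ends of the path at M06-2X/def2-TZVP//B3LYP-D3(BJ)/def2-SVP in the gas phase.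

Next comes the state of the bonds, and here the charges are IAO charges and the bond orders are of Wiberg's kind, in the IAO basis, at B3LYP-D3(BJ)/def2-SVP. The two breaking bonds show a bond order of 0.25 for N5-C8 at the transition state and a bond order of 0.18 for C8-C7. In the chain that stays behind, the calculation has a bond order of 1.74 for N5-C4, a bond order of 1.49 for C7-C2 and a bond order of 1.12 for C2-C4. The departing carbon and its oxygen hold a bond order of 2.38 for C8-O3.

The charges can be read atom by atom, each from one end of the climb to its top. The leaving carbon goes from C8 with a charge of 0.37 e at the reactant end of the path to C8 with a charge of 0.18 e at the transition state. The ring nitrogen goes from N5 with a charge of -0.15 e at the reactant end of the path to N5 with a charge of -0.23 e at the transition state. The neighbouring ketone carbon goes from C7 with a charge of 0.31 e at the reactant end of the path to C7 with a charge of 0.44 e at the transition state.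

How far have the two breaking bonds come by the top? N5-C8 has made 80% of its change in bond order, and C8-C7 has made 79% of its change in bond order. The two bonds thus break more evenly than in the blind forecast, which had C8-C7 running well ahead of N5-C8. On average the two breaking bonds stand at 79% of their change in bond order. The blind forecast that the transition state would be central does not hold: this is a late transition state.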